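The reactant, `O=[C:9]1[CH2:2]/[C:3](=C/OC(F)(F)F)[O:1]1`, is built on a four-membered ring that holds one oxygen and three carbons. The groups on the reacting atoms can be read off the drawing. C9 is a carbonyl carbon, bonded to the ring oxygen O1 and to C2, a methylene carbon that bears only hydrogens besides its two ring bonds. C3, the fourth ring atom, is bonded to C2 and to O1 and carries an exocyclic carbon-carbon double bond. The far carbon of that double bond bears one hydrogen and a trifluoromethoxy group, so the fluorines stand four bonds away from C3.

The reaction as drawn is `O=[C:9]1[CH2:2]/[C:3](=C/OC(F)(F)F)[O:1]1>>O=[C:9]=[CH2:2].FC(F)(F)OC=[C:3]=[O:1]`. As drawn, from left to right, this step is a [2+2] cycloreversion of a 4-alkylidene beta-lactone to two ketenes.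

C2-C3 and C9-O1 break, and these two ring bonds share no atom. C9-O1 joins the carbonyl carbon to the ring oxygen, and C2-C3 joins the methylene carbon to the alkylidene carbon. The right-hand side places C9 and C2 in the ketene `[CH2:2]=[C:9]=O`, and C3 and O1 in the ketene `[O:1]=[C:3]=COC(F)(F)F`, which carries the trifluoromethoxy group. In the drawing, C2-C9 rises to a double bond and O1-C3 rises to a double bond. What the drawing leaves open is where the transition state comes on the path and how the two ring bonds share the change. Both matters are taken up along the way.

Unless something else is named, an energy here is an electronic energy at B3LYP-D3(BJ)/def2-SVP in the gas phase, and a barrier is counted from the minimum at the reactant end of the path. The bond orders are of Wiberg's kind, in the IAO basis.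

The atoms to watch are C2, C3, C9 and O1: at 2% of the stretch of the path in which the bonds change the electronic energy at B3LYP-D3(BJ)/def2-SVP in the gas phase is 16.6 kcal/mol above the minimum at the reactant end of the path, with C2-C3 at 1.50 Å (bond order 0.98), C9-O1 at 1.45 Å (0.89).

Where does the transition state lie? The transition state comes at 51% of the stretch of the path in which the bonds change. Judged by how far the bond changes have come at the transition state, 55% on average (under 40% early, over 60% late), the transition state is central; the per cent of the stretch says where it lies on the way, which is another measure. The climb to this saddle point comes out as a 46.5 kcal/mol barrier in electronic energy above the minimum at the reactant end of the path at B3LYP-D3(BJ)/def2-SVP in the gas phase. Right beside it stands a 46.8 kcal/mol barrier in electronic energy above the minimum at the reactant end of the path at ωB97M-V/def2-TZVP//B3LYP-D3(BJ)/def2-SVP in the gas phase.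

Which of the two ring bonds has moved further at the saddle point? At the transition state, C2-C3 is less advanced than C9-O1.

Do C2-C3 and C9-O1 change together, or one after the other? Along the path C9-O1 changes before C2-C3. Placed on the stretch, C9-O1 reaches half of its change at 28% of the stretch of the path in which the bonds change, and C2-C3 reaches half of its change at 67% of that stretch. The path has a single stage.

The attention now returns to C2 and C3, with O1 and C9 beside them: at 97% of the stretch of the path in which the bonds change the electronic energy at B3LYP-D3(BJ)/def2-SVP in the gas phase is 36.3 kcal/mol above the minimum at the reactant end of the path, with C2-C3 at 2.45 Å (bond order 0.11), C9-O1 at 2.94 Å (0.02).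

At 97% of that stretch the path is not yet at its end: the energy there lies 4.8 kcal/mol above the minimum at the product end of the path. The calculation places the whole step at a 31.5 kcal/mol reaction energy in electronic energy between the minima at the two ends of the path at B3LYP-D3(BJ)/def2-SVP in the gas phase.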